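The forecaster thought of a shuttle the moment these structures came up, so let us write them on the board. Here they are: `[O-:5][C@@](C[C@](CCOC(c1ccc(cc1)[C@@]1(C)[C@@H](CCC1(C)C)O)=O)(C)O)([NH+:7]1CCCC1)OCC(F)(F)F.[c:3]1([nH:4]cccc1)=[O:6]>>C(O[C@]([OH:5])(C[C@](O)(CCOC(c1ccc([C@]2(C)C(C)(CC[C@H]2O)C)cc1)=O)C)[N:7]1CCCC1)C(F)(F)F.[n:4]1cccc[c:3]1[OH:6]`. As drawn, the step is a proton relay by way of 2-pyridone which converts a zwitterionic tetrahedral adduct into the neutral form.

What can we read off the drawing? In the substrate, O5 carries a formal negative charge and N7 a formal positive charge, and both sit on one carbon. That carbon also bears the trifluoroethoxy group, and N7 belongs to a five-membered ring. H7 sits on N7, while H4 sits on N4 of the pyridone. Across the arrow, O5-H4 and H7-O6 form, N7-H7 and N4-H4 break, and O6-C3 falls to a single bond.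

Now let us follow the forecaster's thinking. The forecaster reasoned that charge separated across a single carbon should be very costly. It concluded that neutralising that charge should release a lot of energy. It judged that the trifluoroethoxy group should make O5 somewhat less basic, but it judged O5 far more basic than the pyridone nitrogen. The forecaster pictured H4 going over very early, leaving an ammonium paired with an anionic pyridone. It reasoned that the transfer of H7 from N7 to O6 would then be the remaining event. The forecaster thought the vanishing charges and the short contacts should keep the barrier down. It expected the zero-point loss of the stretching modes to take the free-energy barrier down further. The forecaster reasoned that the strong drive should make the transition state for H7 somewhat early. It expected N7-H7 to be stretched and H7-O6 to be slightly longer than that.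

Now we turn to the calculation. The energies and structures stem from a neural network potential named OrbMol v2. The scale is gas-phase free energy (1 atm, 298 K, low modes after Grimme), from the reactant-side minimum, save where noted; in that minimum the molecules form one complex.

For the step as a whole we have a reaction energy that comes to -1.7 kcal/mol from one end of the path to the other, where the products lie together as one complex. At this level, and measured from complex to complex, the step releases less energy than the forecaster expected. For the saddle point we have a barrier that comes to 1.3 kcal/mol. The blind forecast of 2.5 kcal/mol for the barrier was 1.2 kcal/mol too high. The path started from one starting conformer.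

What do the bonds look like? We begin with H4. The reactant has N4-H4 measuring 1.05 Å at the reactant end of the path. The saddle point has N4-H4 at 1.37 Å in the transition structure, and beside it stands O5-H4 at 1.14 Å at the saddle. The product has O5-H4 at 1.00 Å at the path's product end.

Bond orders are Wiberg's, computed with GFN2-xTB. Around H4, the saddle point shows a bond order of 0.53 for O5-H4 in the transition structure and a bond order of 0.34 for N4-H4. Around H7, it shows a bond order of 0.66 for N7-H7 and a bond order of 0.23 for H7-O6. In the pyridone ring, we read a bond order of 1.38 for O6-C3.

Let us stay with H7 and look at its distances. The reactant has N7-H7 at 1.05 Å at the path's start. At the transition state we read N7-H7 at 1.12 Å in the transition structure. The guess of 1.20 Å for N7-H7 turned out 0.08 Å too long.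

That leaves O6. The product has H7-O6 of length 1.00 Å at the end of the path. At the transition state we read H7-O6 at 1.44 Å at the transition state. The guess of 1.36 Å for H7-O6 came out 0.08 Å too short. The potential imitates ωB97M-V/def2-TZVPD. The energy of the saddle point was lowered by three tenths of a kcal/mol, a shift fitted to DFT on similar steps.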